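Read from the drawing, the nitrone `CC[N+:2](=[CH2:3])[O-:1]` has an ethyl group on its nitrogen N2, which carries the formal positive charge; the same nitrogen holds the oxygen O1, with the formal negative charge, and the methylene end C3, an unsubstituted carbon with two hydrogens. The alkyne `CC[C:5]#[C:9]C(C)=O` has an ethyl group on C5 and an acetyl group on C9, and neither alkyne carbon bears a hydrogen. The product side shows `CC[N:2]1[CH2:3][C:9](C(C)=O)=[C:5](CC)[O:1]1`. As drawn, from left to right, this step is a 1,3-dipolar cycloaddition of a nitrone to an alkyne.

C3-C9 is a new bond, joining the methylene end to the alkyne carbon with the acetyl group. O1-C5 is the other new bond, joining the oxygen to the alkyne carbon with the ethyl group. No pair of atoms bonded in the reactants is parted in the product. C3-N2 drops to a single bond, and the formal charges on N2 and O1 are gone, which leaves the product neutral. The triple bond C9-C5 of the alkyne appears as a double bond in the product. The new ring has five atoms, O1, N2, C3, C9 and C5, and that double bond lies inside it, with N2 and O1 adjacent.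

The two levels differ in how the energy is computed, not in the structures: the geometries are those of B3LYP-D3(BJ)/def2-SVP; a reaction energy is the difference between the separate, relaxed molecules of the two sides; electronic energies in the gas phase are used throughout. This step's reaction energy is -54.4 kcal/mol at M06-2X/def2-TZVP and -56.9 kcal/mol at ωB97M-V/def2-TZVP, a shift of -2.5 kcal/mol. In this class, with 416 steps counted, the shift has its median at -2.8 kcal/mol; -3.7 kcal/mol to -1.9 kcal/mol holds eight of ten; this step is among those counted and lies inside that span. With a further step of this class in hand, the reaction energy at ωB97M-V/def2-TZVP is estimated as the one at M06-2X/def2-TZVP less 2.8 kcal/mol, allowing 0.9 kcal/mol, as far as that span reaches from the median; the margin tells how well the one level can stand in for the other in this class, not how accurate either is. Worked on this step, -54.4 kcal/mol less 2.8 kcal/mol makes -57.2 kcal/mol, against -56.9 kcal/mol at ωB97M-V/def2-TZVP, a gap of 0.3 kcal/mol, inside the margin.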